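`N#CCC[CH2:2][C:5](=O)[CH:6]=[N+:9]=[N-:3]`

As drawn, the carbonyl carbon C5 has three neighbours, its oxygen, the methylene carbon C2 of the chain and the diazo carbon C6, and the reaction reads `N#CCC[CH2:2][C:5](=O)[CH:6]=[N+:9]=[N-:3]>>N#CCC[CH2:2][CH:6]=[C:5]=O.[N:9]#[N:3]`. The step drawn here, read from left to right, is a Wolff rearrangement.

The reactant, `N#CCC[CH2:2][C:5](=O)[CH:6]=[N+:9]=[N-:3]`, is an open-chain diazo ketone. C6 bears one hydrogen and the diazo group. It is joined to N9 by a double bond as drawn, and N9 is joined to the end atom N3 by another. N9 carries the formal plus charge and N3 the formal minus charge, and the molecule is neutral overall. C2 bears two hydrogens and links C5 to the rest of the chain, which runs through two other methylene groups to the cyano group at its end. The cyano group and those two methylene groups are bystanders: none of their bonds is touched. Neither side of the reaction holds a ring.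

Two bonds break in this step, and one new bond forms. C6-N9 breaks, and the two nitrogen atoms leave as a neutral molecule, `[N:9]#[N:3]`, in which N9-N3 is drawn as a triple bond. C2-C5 breaks as well, and the new bond C2-C6 forms, so the chain changes its point of attachment from C5 to C6. C5-C6 rises to a double bond. The organic product, `N#CCC[CH2:2][CH:6]=[C:5]=O`, is a ketene: C6 now bears its hydrogen and the chain through C2, and C5 bears the oxygen and C6, with a double bond to each.

On geometries from B3LYP-D3(BJ)/def2-SVP throughout: electronic energies in the gas phase, with barriers from the reactant at its lowest located minimum. This step's barrier is 46.5 kcal/mol at B3LYP-D3(BJ)/def2-SVP and 40.7 kcal/mol at B3LYP-D3(BJ)/def2-TZVP: it moves by -5.8 kcal/mol. In its class, 97 steps computed alike, the same change comes to -5.7 kcal/mol in the median and to between -6.3 kcal/mol and -4.9 kcal/mol in eight of ten: this step lies inside that span. The barrier at B3LYP-D3(BJ)/def2-SVP with the class's median added came within 0.8 kcal/mol of the barrier at B3LYP-D3(BJ)/def2-TZVP in eight of ten or more of these steps: allow for as much on a next step of the class. For this step too the sum came within the allowance: 40.8 kcal/mol, 0.1 kcal/mol from its barrier at B3LYP-D3(BJ)/def2-TZVP.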